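In `[CH:5]#[N+:7][S-:9].c1csc([CH:4]=[O:6])c1>>c1csc([C@H:4]2[S:9][N:7]=[CH:5][O:6]2)c1`, C4 is the carbonyl carbon: it carries O6, a hydrogen and a thiophene ring. On the other molecule, C5 carries a hydrogen and a triple bond to N7, and N7 is joined to S9. N7 bears the formal positive charge and S9 the formal negative one.

As drawn, from left to right, this step is a 1,3-dipolar cycloaddition of a nitrile sulfide to a carbonyl group.

Partner A is `[CH:5]#[N+:7][S-:9]`, which bears C5, N7 and S9, and partner B is `[O:6]=[CH:4]c1cccs1`, which bears C4 and O6.

Which bonds have to change? Two bonds form, C5-O6 and S9-C4. O6-C4 drops to a single bond, and C5-N7, triple as drawn, stands double in the product. The drawn product holds a new five-membered ring.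

How close are the reacting atoms at the saddle point? The optimised structure has C5-O6 at 1.89 Å and S9-C4 at 2.72 Å at the transition state. The product has a C5-O6 distance of 1.36 Å at the product end of the path and an S9-C4 distance of 1.90 Å.

How far has each new bond come? Here by bond order is meant the Wiberg bond order in the IAO basis, by charge the IAO charge, at B3LYP-D3(BJ)/def2-SVP. The saddle point holds a bond order of 0.36 for C5-O6 at the transition state and a bond order of 0.28 for S9-C4. C5-O6 stands at 34% of its change in bond order, and S9-C4 stands at 30% of its change in bond order. C5-O6 and S9-C4 are about equally far along at the transition state.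

Where on the path does this structure lie? The two forming bonds have made 32% of their change in bond order on average at the transition state, and the saddle point is early. Is there any intermediate stop on the way? The path has a single stage.

For the energies that come next, energies are given in electronic energy at PBE0-D3(BJ)/def2-TZVP//B3LYP-D3(BJ)/def2-SVP in the gas phase, unless something else is named, and a barrier is counted from the complex of the two partners.

Which partner gives electrons? The gap from the HOMO of partner A to the LUMO of partner B at B3LYP-D3(BJ)/def2-SVP, 4.2 eV, is smaller than the gap from the HOMO of partner B to the LUMO of partner A at B3LYP-D3(BJ)/def2-SVP, 6.4 eV. The sulfur atom shows a charge of -0.09 e on S9 at the reactant end of the path and a charge of -0.02 e on S9 at the transition state. The carbonyl carbon shows a charge of 0.24 e on C4 at the reactant end of the path and a charge of 0.17 e on C4 at the transition state.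

What does it cost to bend each partner into shape? The electronic distortion energy of partner A at B3LYP-D3(BJ)/def2-SVP in the gas phase, 17.5 kcal/mol, is larger than that of partner B, 4.4 kcal/mol.

How high is the climb? The calculation gives a 9.3 kcal/mol barrier in electronic energy above the complex of the two partners at PBE0-D3(BJ)/def2-TZVP//B3LYP-D3(BJ)/def2-SVP in the gas phase.

And where does the step end? The path closes with a reaction energy of -32.7 kcal/mol in electronic energy between the minima at the two ends of the path at PBE0-D3(BJ)/def2-TZVP//B3LYP-D3(BJ)/def2-SVP in the gas phase.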